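Let us start with the bookkeeping, and you can follow it on `N[C:1](O[CH:2](N)[CH2:4][NH2:8])=[O:9]>>N[C:1]1([OH:9])O[CH:2]1N.[NH:8]=[CH2:4]`. Two bonds form: C2-C1 forms, and O9-H8 forms. Two bonds break: C2-C4 breaks, and N8-H8 breaks. What else has to adjust? C4-N8 rises to a double bond, and C1-O9 drops to a single bond.

Now read the molecule `[NH2:8][CH2:4][CH:2](N)O[C:1](N)=[O:9]`. C2 carries an amino group, the oxygen that links it to C1, and the methylene carbon C4. C4 in turn carries N8, and N8 holds H8. At the other end of the chain, C1 bears O9 as its carbonyl oxygen. What do you get when H8 travels from N8 to O9 and C2 lets go of C4? C2 is already tied to C1 through the linking oxygen, so the new bond closes a ring of three atoms in `NC1OC1(N)O`, and `C=N` leaves as the second fragment. Count the reacting atoms at the saddle point and you find a ring of six atoms.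

How high is the climb, and how much does the number move when the level changes? Before any energy, the convention: the level is B3LYP-D3(BJ)/def2-SVP in the gas phase and the energies are given in electronic energy, unless something else is named; a barrier is counted from the minimum at the reactant end of the path.

You now have what you need to ask for the barriers. The calculation gives them side by side: keeping the structures of the saddle point and of the minima on both sides as B3LYP-D3(BJ)/def2-SVP gave them, the barrier in electronic energy above the minimum at the reactant end of the path in the gas phase is 86.9 kcal/mol at B3LYP-D3(BJ)/def2-SVP, 87.9 kcal/mol at B3LYP/def2-SVP and 89.8 kcal/mol at ωB97M-V/def2-TZVP.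

What about the energy difference between the two ends? The geometry's own level gives a 56.5 kcal/mol reaction energy in electronic energy between the minima at the two ends of the path at B3LYP-D3(BJ)/def2-SVP in the gas phase. A single point then gives a 55.3 kcal/mol reaction energy in electronic energy between the minima at the two ends of the path at B3LYP/def2-SVP//B3LYP-D3(BJ)/def2-SVP in the gas phase. The remaining single point gives a 53.7 kcal/mol reaction energy in electronic energy between the minima at the two ends of the path at ωB97M-V/def2-TZVP//B3LYP-D3(BJ)/def2-SVP in the gas phase.

Now the shifts of the barrier, in the same order of levels. By the calculation, set against B3LYP-D3(BJ)/def2-SVP, B3LYP/def2-SVP//B3LYP-D3(BJ)/def2-SVP moves the barrier, counted from the minimum at the reactant end of the path, by 1.0 kcal/mol, which counts as about the same, both in electronic energy in the gas phase. And then, set against B3LYP-D3(BJ)/def2-SVP, ωB97M-V/def2-TZVP//B3LYP-D3(BJ)/def2-SVP raises the barrier, counted from the minimum at the reactant end of the path, by 2.9 kcal/mol, both in electronic energy in the gas phase.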